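`CS[C:9](=[S:2])[O:5][c:1]1cccc(C#N)c1`

Read from the left, the thiono carbon C9 carries three groups: a methylthio group, the doubly bonded sulfur S2 and the oxygen O5. O5 is in turn bonded to C1 of a benzene ring, and that ring holds a cyano group meta to C1. As drawn, S2 is bonded to C9 alone. The step is `CS[C:9](=[S:2])[O:5][c:1]1cccc(C#N)c1>>CS[C:9]([S:2][c:1]1cccc(C#N)c1)=[O:5]`. Comparing the two sides, C1-S2 forms and C1-O5 breaks. O5-C9 rises to a double bond and C9-S2 drops to a single bond, while the methylthio group stays on C9 and the cyano group stays on the ring. As drawn, from left to right, this step is a 1,3 shift of an aryl group from oxygen to sulfur in O-aryl thiono compounds.

How high is the saddle point between these two structures, and how far does that number differ from one level of theory to another? What energy separates the two ends of the step at each level? The saddle point and the minima on both sides were optimised at B3LYP-D3(BJ)/def2-SVP in the gas phase. Each other level discussed here is a single point on those geometries, with the structures left as they are. What follows is electronic energy at B3LYP-D3(BJ)/def2-SVP in the gas phase, with each barrier counted from the reactant at its lowest located minimum, wherever nothing else is named.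

For the passage through the saddle point, the geometry's own level gives a 39.3 kcal/mol barrier in electronic energy above the reactant at its lowest located minimum at B3LYP-D3(BJ)/def2-SVP in the gas phase. On the optimised structures, the calculation yields a 38.7 kcal/mol barrier in electronic energy above the reactant at its lowest located minimum at B3LYP/6-31G(d)//B3LYP-D3(BJ)/def2-SVP in the gas phase. The remaining single point supplies a 38.5 kcal/mol barrier in electronic energy above the reactant at its lowest located minimum at B3LYP-D3(BJ)/6-31G(d)//B3LYP-D3(BJ)/def2-SVP in the gas phase.

The other end of the path is the product, with the aryl group now on S2. The step carries a -13.5 kcal/mol reaction energy in electronic energy between the reactant and the product, each at its lowest located minimum at B3LYP-D3(BJ)/def2-SVP in the gas phase. The first of the single points supplies a -13.2 kcal/mol reaction energy in electronic energy between the reactant and the product, each at its lowest located minimum at B3LYP/6-31G(d)//B3LYP-D3(BJ)/def2-SVP in the gas phase. The second one comes to a -13.3 kcal/mol reaction energy in electronic energy between the reactant and the product, each at its lowest located minimum at B3LYP-D3(BJ)/6-31G(d)//B3LYP-D3(BJ)/def2-SVP in the gas phase.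

What remains is the size of the shift in the barrier, taken against the geometry's own level and in the order used above. From B3LYP-D3(BJ)/def2-SVP to B3LYP/6-31G(d)//B3LYP-D3(BJ)/def2-SVP the barrier, counted from the reactant at its lowest located minimum, moves by 0.6 kcal/mol: the two values count as about the same; both barriers are in electronic energy in the gas phase. For the remaining level, from B3LYP-D3(BJ)/def2-SVP to B3LYP-D3(BJ)/6-31G(d)//B3LYP-D3(BJ)/def2-SVP the barrier, counted from the reactant at its lowest located minimum, moves by 0.8 kcal/mol: the two values count as about the same; both barriers are in electronic energy in the gas phase.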